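Which bonds change in the step `C1CC1[C:5]([CH:7]=[CH2:4])=[N+:9]=[N-:2]>>C1CC1[C:5]1=[CH:7][CH2:4][N:2]=[N:9]1`, and how do its two sides stand to each other in the calculation?

On the reactant side, `[CH2:4]=[CH:7][C:5](=[N+:9]=[N-:2])C1CC1`, C5 is the diazo carbon: it carries a cyclopropyl group and a vinyl group, whose inner carbon C7 bears one hydrogen and whose outer carbon C4 is a methylene end.

As drawn, from left to right, this step is a 1,5-electrocyclisation of a vinyldiazo compound to a 3H-pyrazole.

The diazo unit runs from C5 through N9, which carries the formal positive charge, to N2, which carries the formal negative charge. The product side, `[CH:7]1=[C:5](C2CC2)[N:9]=[N:2][CH2:4]1`, is one molecule with no formal charge, and it holds a five-membered ring with two nitrogens side by side. The new bond is C4-N2, which closes that ring between the methylene end and the terminal nitrogen. C4-C7 drops to a single bond, and C5-C7 rises to a double bond. The link between the diazo carbon and the central nitrogen is drawn double on the reactant side and single on the product side. No bond breaks in the drawing.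

Both reaction energies are differences between the reactant and the product, each at its lowest located minimum, product side less reactant side; in this class one molecule becomes another; the geometries, the harmonic frequencies and the energies all come from one level, B3LYP-D3(BJ)/def2-SVP in the gas phase; free energies are for ideal gases at 298.15 K, each species at 1 atm. The electronic reaction energy of this step, -9.1 kcal/mol, becomes -6.9 kcal/mol in free energy: the correction amounts to +2.2 kcal/mol. The number of molecules stays the same, so translation and nearly all rotation carry over: the entropy term alone comes to +1.8 kcal/mol; the rest of the correction, +0.4 kcal/mol, is zero-point energy and thermal enthalpy. Taking every class together, over 14,077 computed steps in which one molecule becomes another, none larger than 26 non-hydrogen atoms, the median correction is 0.0 kcal/mol, four in five from -1.7 kcal/mol to +2.8 kcal/mol; so a step of no known class is estimated by its electronic reaction energy unchanged, with 2.8 kcal/mol as the margin. Within the class, over 97 counted steps, the correction has its median at +1.8 kcal/mol; +1.0 kcal/mol to +2.4 kcal/mol holds four of five; this step's own correction lies inside that range. With the class known, add 1.8 kcal/mol to a further step's electronic reaction energy to get the one in free energy, with a margin of 0.8 kcal/mol, that range's farthest reach from its median; what the margin covers is the correction's spread, not the error of a reaction energy. This step by the coarser rule: -9.1 kcal/mol unchanged, against -6.9 kcal/mol from the calculation, a gap of 2.2 kcal/mol, inside that rule's margin of 2.8 kcal/mol. With the class known, -9.1 kcal/mol plus 1.8 kcal/mol comes to -7.3 kcal/mol, which leaves 0.4 kcal/mol to the computed -6.9 kcal/mol, inside the class's margin of 0.8 kcal/mol; here the class's rule comes nearer. B3LYP-D3(BJ)/def2-SVP puts this step's electronic reaction energy too high: on the same geometries ωB97M-V/def2-TZVP gives -16.3 kcal/mol.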